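On seeing `[CH:1]#[N+:3][CH2-:8].Brc1ccc(C[C:9]#[CH:6])cc1>>Brc1ccc(C[C:9]2=[CH:6][CH2:8][N:3]=[CH:1]2)cc1`, the forecaster thought of one three-atom dipole adding across a triple bond. The step drawn here, read from left to right, is a 1,3-dipolar cycloaddition of a nitrile ylide to an alkyne. Partner A is `[CH:1]#[N+:3][CH2-:8]`, which bears C1, N3 and C8, and partner B is `[CH:6]#[C:9]Cc1ccc(Br)cc1`, which bears C6 and C9. Read off the drawing, C1 and C8 are the two ends of partner A, with N3 between them, and C9 and C6 are the two carbons of the triple bond in partner B. C6 carries a hydrogen, and C9 carries the methylene group that links it to the bromophenyl ring. Two bonds form, C1-C9 and C8-C6. The drawn product holds a five-membered ring, and the bromophenyl ring hangs from it through the same methylene group.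

The forecaster reasoned that the filled frontier orbital of partner A would be concentrated on C8, so that this end would lead the attack, but this premise is probably mistaken, as in such a nitrile ylide that orbital is usually largest on the nitrile carbon, C1. The forecaster judged C6 to be the more accessible end of the triple bond. It concluded that C8-C6 should be the more developed bond at the transition state, and that C1-C9 should trail it with a noticeably greater length. The forecaster pictured a very reactive dipole meeting the triple bond in a strong orbital match. That should make the barrier low. For the same reason the transition state should come early, with both forming bonds still long.

The saddle point of the calculation has C1-C9 at 2.44 Å at the transition state. The forecast of 2.55 Å for C1-C9 proved 0.11 Å too long, which counts as a hit. On the side of C8, the same structure has C8-C6 at 2.46 Å. The forecast of 2.25 Å for C8-C6 proved 0.21 Å too short. The guess that C1-C9 would be noticeably longer than C8-C6 does not hold. The path ends with C1-C9 at 1.48 Å at the product end of the path and C8-C6 at 1.50 Å.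

The next question is how much bonding these distances carry. By bond order is meant the Wiberg bond order in the IAO basis, by charge the IAO charge, at B3LYP-D3(BJ)/def2-SVP. The calculation assigns a bond order of 0.21 for C1-C9 at the transition state and a bond order of 0.22 for C8-C6. For the bonds already present in the partners, it assigns a bond order of 2.64 for C9-C6 and a bond order of 1.48 for N3-C8. How far has each forming bond come by this point? C1-C9 has made 19% of its change in bond order, and C8-C6 has made 21% of its change in bond order. The two forming bonds have made 20% of their change in bond order on average. The blind forecast that the transition state would be early holds: this is an early transition state.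

The two forming bonds can also be set side by side. At the transition state, C8-C6 and C1-C9 are about equally far along, with a synchronicity of 0.95 at the transition state. The path runs in one stage, and along the path C8-C6 and C1-C9 change together.

Energies enter at this point. Unless the sentence names something else, read every energy as electronic energy at ωB97M-V/def2-TZVP on geometries from B3LYP-D3(BJ)/def2-SVP in the gas phase and every barrier as measured from the separated molecules. Each partner pays for its reshaping at the saddle point, and the electronic distortion energy of partner A at B3LYP-D3(BJ)/def2-SVP in the gas phase, 10.4 kcal/mol, is larger than that of partner B, 7.0 kcal/mol. Against that price stands an electronic interaction energy of -11.9 kcal/mol between the two distorted partners at the transition state at B3LYP-D3(BJ)/def2-SVP in the gas phase. Over the whole step the calculation reaches a -95.7 kcal/mol reaction energy at ωB97M-V/def2-TZVP//B3LYP-D3(BJ)/def2-SVP in the gas phase, in electronic energy, between the separate, relaxed molecules of the two sides.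

Three continuum treatments address the medium. The barrier, counted from the separated molecules, rises by 1.5 kcal/mol on the way from the gas phase into a conductor-like polarizable continuum model of toluene, at B3LYP-D3(BJ)/def2-SVP, in electronic energy. Two treatments of acetonitrile complete the comparison: the barrier, counted from the separated molecules, rises by 2.7 kcal/mol on the way from the gas phase into a conductor-like polarizable continuum model of acetonitrile, at B3LYP-D3(BJ)/def2-SVP, in electronic energy, and the barrier, counted from the separated molecules, rises by 2.1 kcal/mol on the way from the gas phase into the SMD (solvation model based on density) continuum model of acetonitrile, at B3LYP-D3(BJ)/def2-SVP, in electronic energy.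

The height of the barrier itself comes last. One set of structures, the saddle point and the minima on both sides as optimised at B3LYP-D3(BJ)/def2-SVP, gives a barrier in electronic energy above the separated molecules in the gas phase of 5.6 kcal/mol at B3LYP-D3(BJ)/def2-SVP, 4.0 kcal/mol at B3LYP-D3(BJ)/6-31G(d), 7.1 kcal/mol at B3LYP-D3(BJ)/def2-TZVP, 7.9 kcal/mol at ωB97X-D/def2-SVP and 7.9 kcal/mol at ωB97M-V/def2-TZVP. The blind forecast of 8.5 kcal/mol for the barrier in electronic energy above the separated molecules at ωB97M-V/def2-TZVP//B3LYP-D3(BJ)/def2-SVP in the gas phase proved 0.6 kcal/mol too high, which counts as a hit.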